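`Br[c:2]1[n:8][n:4][cH:7][n:1][n:3]1.CO[C:10]#[CH:5]>>CO[C:10]1=[CH:5][C@@H:7]2[N:4]=[N:8][C@@:2]1(Br)[N:3]=[N:1]2`

`CC(C)C[c:2]1[n:8][n:4][cH:7][n:1][n:3]1.CO[C:10]#[CH:5]>>CO[C:10]1=[CH:5][C@H:7]2[N:4]=[N:8][C@:2]1(CC(C)C)[N:3]=[N:1]2`

Read from left to right, both reactions drawn here are of one class: each is a Diels-Alder reaction of an azine with an alkyne.

The single change between the two structures is the group on C2: a bromine atom in the bromo member, an isobutyl group in the isobutyl member. In both members the azine is a six-membered ring of four nitrogen atoms and two carbon atoms, a tetrazine, with the ring sequence C2, N8, N4, C7, N1, N3; C7 carries a hydrogen atom. The alkyne in both is methoxyethyne, in which C10 bears the methoxy group and the terminal C5 bears a hydrogen atom. Two bonds form, C2-C10 and C7-C5, and no bond breaks. C10-C5, a triple bond in the alkyne, is a double bond in the product. C2-N3, C2-N8, N1-C7 and N4-C7 drop to single bonds, while N3-N1 and N8-N4 rise to double bonds. The changed group sits directly on a reacting atom, C2, which takes on the new bond to C10. Each product is bicyclic: C2 and C7 are bridgeheads, joined by three two-atom bridges, N8-N4, N3-N1 and C10-C5. C2 carries the bromine atom or the isobutyl group, and C7 its hydrogen atom.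

All barriers here are electronic energies from one level, B3LYP-D3(BJ)/def2-SVP; the zero of both barriers is the separated molecules; one set of geometries, from the gas phase, serves both media; a gap is called only where it is larger than 1.0 kcal/mol. In the gas phase the calculation gives 9.7 kcal/mol for the bromo member and 13.1 kcal/mol for the isobutyl member; the bromo member's is the lower by 3.4 kcal/mol. In a conductor-like polarizable continuum model of acetonitrile, the bromo member has a barrier of 9.0 kcal/mol and the isobutyl member one of 13.6 kcal/mol: the two lie 4.6 kcal/mol apart, and the bromo member has the lower barrier. With the change of medium the bromo member's barrier moves by -0.7 kcal/mol and the isobutyl member's by +0.5 kcal/mol; the gap, the isobutyl member's barrier less the bromo member's, goes from +3.4 kcal/mol to +4.6 kcal/mol: a move of 1.2 kcal/mol. Among 150 counted pairs that 119 reactions of the class form, a gap moves by 0.4 kcal/mol in the median where a barrier moves by 0.3 kcal/mol (sizes alone), and by 0.9 kcal/mol or less in eight pairs of ten; 74 of the pairs have a gap that is called in the gas phase: in the conductor-like model of acetonitrile the order is kept in 52 of these, turned round in 1 and too close to call in 21; this pair is among those counted. When a further pair of the class is taken up, the estimate of the gap in the conductor-like model of acetonitrile is the gap in the gas phase, to within 0.9 kcal/mol in eight cases of ten; the barriers themselves move no further in this class: 0.3 kcal/mol in the median against 0.4 kcal/mol; none of these numbers says how accurate the continuum model is. This pair's gap moves by 1.2 kcal/mol, beyond the allowance of 0.9 kcal/mol; the bromo member has the lower barrier in the gas phase and in the conductor-like model of acetonitrile alike: the order holds.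

How often such an estimate holds was counted on some computed cases of the class; for further cases it may hold less often.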